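`C=C/[CH:8]=[N+:1](\C)[CH2-:9].OC[C:3]#[CH:4]>>C=C[C@@H:8]1[N:1](C)[CH2:9][C:3](CO)=[CH:4]1`

`C=C/[CH:8]=[N+:1](\C)[CH2-:9].CO[C:3]#[CH:4]>>C=C[C@@H:8]1[N:1](C)[CH2:9][C:3](OC)=[CH:4]1`

One class holds both reactions shown: taken from left to right as drawn, either one is a 1,3-dipolar cycloaddition of an azomethine ylide to an alkyne.

The single change between the two structures is the group on C3: a hydroxymethyl group in the hydroxymethyl member, a methoxy group in the methoxy member. The left-hand side of each reaction holds two separate molecules. One is the same in both members: an open chain in which N1 carries a formal positive charge and a methyl group, is double-bonded to C8 and is joined to C9, which carries a formal negative charge; C8 bears a vinyl group. The other is a terminal alkyne, with C3 triple-bonded to C4, a hydrogen on C4 and the varied group on C3. The right-hand side holds one molecule, a five-membered ring of C8, N1, C9, C3 and C4, with no formal charges. Two bonds stand on the right-hand side that the left-hand side lacks: C8-C4 and C9-C3. C8-N1, double on the left, is single on the right, and C4-C3, triple on the left, is double on the right. The varied group stands on C3 on both sides, an atom whose bonds change. In the hydroxymethyl member a carbon of the group is joined to C3 and the oxygen stands one atom further off; in the methoxy member the oxygen itself is joined to C3 and the methyl carbon stands one atom further off.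

Only the medium changes; the reaction energies stay electronic and at B3LYP-D3(BJ)/def2-SVP; for both members the reaction energy is taken between the separate, relaxed molecules of the two sides, right-hand side less left-hand side; two reaction energies within 1.0 kcal/mol of each other are too close to call; otherwise the more negative one is named as the lower; the same structures, those optimised in the gas phase, are used in both media.

The hydroxymethyl member has a reaction energy of -79.6 kcal/mol in the gas phase, the methoxy member one of -87.9 kcal/mol: a difference of 8.3 kcal/mol, and the methoxy member lies lower.

Taken in a conductor-like polarizable continuum model of toluene, the reaction energy is -76.8 kcal/mol in the hydroxymethyl member's case and -85.1 kcal/mol in the methoxy member's; the methoxy member's reaction energy is the lower of the two, by 8.3 kcal/mol.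

The methoxy member's reaction energy less the hydroxymethyl member's equals the energy of an exchange on paper, in which the methoxy member's reaction runs forwards and the hydroxymethyl member's backwards.

Putting the conductor-like model of toluene in place of the gas phase shifts the hydroxymethyl member's reaction energy by +2.8 kcal/mol and the methoxy member's by +2.8 kcal/mol; the difference is -8.3 kcal/mol both times: unchanged to the tenth.

For 545 pairs from 374 reactions of the class, the median sizes are 2.3 kcal/mol for the shift of a reaction energy and 0.4 kcal/mol for the change of a difference; in eight pairs out of ten the change stays at 0.8 kcal/mol or less; ranking is possible in the gas phase for 468 pairs: in the conductor-like model of toluene the ranking comes out the same in 462, opposite in none, too close to call in 6; this pair was itself counted.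

In the case of one more pair from this class, carry the difference in the gas phase over unchanged; eight times out of ten the difference in the conductor-like model of toluene lies within 0.8 kcal/mol of that; the ranking is kept in 462 of 468 ranked pairs; single reaction energies are shifted at least twice as much, 2.3 kcal/mol against 0.4 kcal/mol in the median; agreement between the two settings is counted; the accuracy of the continuum model is a separate matter.

In this pair the difference is the same to the tenth at both settings, within the rule's 0.8 kcal/mol; the methoxy member stays the lower member, in the gas phase and in the conductor-like model of toluene.

How often such an estimate holds was counted on some computed cases of the class; for further cases it may hold less often.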